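`COC(=O)[C:7]1=[C:5](C(F)F)[O:3][C:2](=[O:10])[C:8]1=[O:1]`

The forecaster pictured a five-membered ring with two neighbouring carbonyl carbons, C2 and C8. As drawn, the reaction is `COC(=O)[C:7]1=[C:5](C(F)F)[O:3][C:2](=[O:10])[C:8]1=[O:1]>>COC(=O)[C:7]([C:5](C(F)F)=[O:3])=[C:8]=[O:1].[C-:2]#[O+:10]`. As drawn, from left to right, this step is a loss of carbon monoxide from a furan-2,3-dione to an alpha-oxoketene. The ring runs through five atoms: C7, C5, O3, C2 and C8. C7 and C5 share the ring double bond. C7 carries the ester group and C5 the difluoromethyl group. C2 bears O10 and C8 bears O1, each as a carbonyl oxygen. Two bonds break, O3-C2 and C2-C8, and C2 departs with O10 as carbon monoxide. On the product side, O3-C5 rises to a double bond, C8-C7 rises to a double bond and C2-O10 rises to a triple bond, while C7-C5 drops to a single bond. C7 thus ends up bonded to the ester carbon, to the ketene carbon C8 and to the new carbonyl carbon C5.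

The forecaster reasoned that a very stable closed-shell leaving fragment would make the step thermally accessible. It expected the developing ketene and the conjugated carbonyl system to gain stabilization as the ring opened. The forecaster thought that the ester group on C7 would help delocalize the emerging ketene electron density. It reasoned that the electron-poor difluoromethyl group on C5 would make O3 a slightly better leaving oxygen. The forecaster concluded that the barrier should lie somewhat below that of an unsubstituted ring. For the geometry, the forecaster judged C2-C8 to be the weaker and longer bond, a single bond between two carbonyl carbons. It expected that bond to be the more advanced of the two at the transition state. O3-C2 was thought to retain some partial double-bond character and to lag. The forecaster inferred that O3-C2 would be the shorter of the two at the transition state. The forecaster assumed an electronic energy change close to thermoneutral or mildly uphill. It expected the stabilization of the ketene to offset the lost bonds. The transition state should then lie roughly midway along the path, central and neither clearly early nor clearly late.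

Attention now moves to the energies. Unless something else is named, an energy here is an electronic energy at ωB97M-V/def2-TZVP on geometries from B3LYP-D3(BJ)/def2-SVP in the gas phase, and a barrier is counted from the minimum at the reactant end of the path. The overall step comes with a 5.1 kcal/mol reaction energy in electronic energy between the minima at the two ends of the path at ωB97M-V/def2-TZVP//B3LYP-D3(BJ)/def2-SVP in the gas phase. Next comes a barrier in electronic energy above the minimum at the reactant end of the path at ωB97M-V/def2-TZVP//B3LYP-D3(BJ)/def2-SVP in the gas phase that comes to 24.1 kcal/mol. The blind forecast of 32.0 kcal/mol for the barrier in electronic energy above the minimum at the reactant end of the path at ωB97M-V/def2-TZVP//B3LYP-D3(BJ)/def2-SVP in the gas phase lies 7.9 kcal/mol over the calculated value.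

The ring bond to oxygen is the first geometric question, and the optimised structures have O3-C2 measuring 1.40 Å at the reactant end of the path and O3-C2 measuring 2.10 Å at the transition state. The forecast of 1.78 Å for O3-C2 is 0.32 Å shorter than the calculated value. The carbon-carbon bond appears in the calculation as C2-C8 measuring 1.56 Å at the reactant end of the path and C2-C8 measuring 2.04 Å at the transition state. The forecast of 2.05 Å for C2-C8 is 0.01 Å longer than the calculated value and counts as a hit.

How far has each bond come? By bond order is meant the Wiberg bond order in the IAO basis, by charge the IAO charge, at B3LYP-D3(BJ)/def2-SVP. The two breaking bonds show a bond order of 0.22 for O3-C2 at the transition state and a bond order of 0.39 for C2-C8. Within the opening chain stand a bond order of 1.62 for O3-C5, a bond order of 1.34 for C8-C7 and a bond order of 1.20 for C7-C5. The departing carbonyl unit has a bond order of 2.42 for C2-O10, and the ketene end has a bond order of 2.00 for C8-O1. Among the charges stand C2 with a charge of 0.47 e at the reactant end of the path and C2 with a charge of 0.29 e at the transition state. Its ring neighbour appears as C8 with a charge of 0.31 e at the reactant end of the path and C8 with a charge of 0.45 e at the transition state. The path runs in one stage, and along the path O3-C2 changes before C2-C8. O3-C2 stands at 77% of its change in bond order at the transition state, and C2-C8 stands at 56% of its change in bond order. The forecast that C2-C8 would be the more advanced of the two there, and O3-C2 the shorter, does not hold. On average the two breaking bonds stand at 66% of their change in bond order. The blind forecast that the transition state would be central does not hold: this is a late transition state.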